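I start with what is drawn. The ylide `CC[C:5]#[N+:2][CH2-:4]` carries an ethyl group on C5. N2 sits in the middle with the formal positive charge, and C4 is a bare methylene end with the formal negative charge. The alkene `CCS[CH:9]=[CH2:6]` has the ethylthio group on C9, while C6 is an unsubstituted methylene end. The product is `CCS[C@H:9]1[C:5](CC)=[N:2][CH2:4][CH2:6]1`, a five-membered ring. Two bonds form: C5-C9 forms and C4-C6 forms. No bond breaks. C9-C6 drops to a single bond, and C5-N2 drops from a triple to a double bond.

How high should the climb be? The forecaster reasoned that the ylide is a high-energy, very reactive partner. It reasoned that the sulfur group would push nucleophilic character onto C6. The forecaster thought that C5 would pair best with C6, whereas this path would give the poorer electronic pairing. It therefore expected a barrier somewhat above that of an ideally paired addition. For the reaction energy, the forecaster argued that turning two pi bonds into sigma bonds should release a great deal of energy. It expected the substituents to change this hardly at all.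

Now I need a convention: energies are given in electronic energy at ωB97M-V/def2-TZVP//B3LYP-D3(BJ)/def2-SVP in the gas phase, unless something else is named, and a barrier is counted from the separated molecules. For this saddle point the calculation finds a 4.0 kcal/mol barrier in electronic energy above the separated molecules at ωB97M-V/def2-TZVP//B3LYP-D3(BJ)/def2-SVP in the gas phase. On the height of the climb, the blind forecast of 10.0 kcal/mol for the barrier in electronic energy above the separated molecules at ωB97M-V/def2-TZVP//B3LYP-D3(BJ)/def2-SVP in the gas phase lies 6.0 kcal/mol over the calculated value. The blind forecast of -62.0 kcal/mol for the reaction energy in electronic energy between the separate, relaxed molecules of the two sides at ωB97M-V/def2-TZVP//B3LYP-D3(BJ)/def2-SVP in the gas phase lies 15.5 kcal/mol over the calculated value.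

Next I change the kind of energy, one step at a time. Zero-point energy comes in: going from electronic energy to electronic energy with zero-point energy at B3LYP-D3(BJ)/def2-SVP in the gas phase raises the barrier, counted from the separated molecules, by 1.2 kcal/mol. With enthalpy, going from electronic energy to enthalpy at B3LYP-D3(BJ)/def2-SVP in the gas phase moves the barrier, counted from the separated molecules, by 0.7 kcal/mol, which counts as about the same. The free energy is the next stop, and I get a 17.3 kcal/mol barrier in free energy (harmonic, 1 atm) above the separated molecules at ωB97M-V/def2-TZVP//B3LYP-D3(BJ)/def2-SVP in the gas phase. Then the soft vibrations. In the treatment after Grimme, each vibration's entropy lies between that of a harmonic oscillator and that of a free rotor, closer to the rotor the softer the vibration is, while zero-point energy and enthalpy stay harmonic. That treatment yields an 18.2 kcal/mol barrier in free energy (low modes after Grimme, 1 atm) above the separated molecules at ωB97M-V/def2-TZVP//B3LYP-D3(BJ)/def2-SVP in the gas phase. The standard state remains. I keep the Grimme treatment and arrive at a 16.3 kcal/mol barrier in free energy (low modes after Grimme, 1 M) above the separated molecules at ωB97M-V/def2-TZVP//B3LYP-D3(BJ)/def2-SVP in the gas phase. With harmonic modes the same saddle point has a 15.4 kcal/mol barrier in free energy (harmonic, 1 M) above the separated molecules at ωB97M-V/def2-TZVP//B3LYP-D3(BJ)/def2-SVP in the gas phase.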